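How high is the barrier for this one step, and what do the two reacting bonds look like at its top?

Here is the step as drawn: `c1(c2c(non2)ccc1)COc1cccc2c1cc[n:3]c2.[Br:6][CH2:2]C=C>>c1(OCc2cccc3nonc32)c2c(ccc1)c[n+:3](cc2)[CH2:2]C=C.[Br-:6]`

The change drawn is an SN2 attack on an alkyl halide by a pyridine-type nitrogen.

Reading the structures, the substrate has four rings: two fused six-membered rings, with N3 in one of them, and a further benzene ring fused to a five-membered ring holding two nitrogens and an oxygen. An ether link with one methylene group joins these two halves. The ether oxygen sits on the ring that lacks N3. N3 carries no hydrogen and no substituent, and its two neighbours are ring carbons with one hydrogen each. The allyl bromide is smaller: C2 is a methylene carbon that holds Br6 on one side and a vinyl group on the other.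

Comparing the two sides, N3-C2 forms and C2-Br6 breaks. The vinyl group appears unchanged on both sides. In the product, N3 carries a positive charge and Br6 stands alone as bromide.

What does that exchange look like at the top? How close is N3 to C2 there, and how much has C2 moved from Br6? The allyl bromide has C2-Br6 of length 1.96 Å at the start of the path. For the saddle point, the calculation finds 1.93 Å for N3-C2 and 2.60 Å for C2-Br6 at the saddle. The cation has N3-C2 measuring 1.47 Å in the path's last minimum.

How much bonding do those two stretched contacts carry? Before answering, GFN2-xTB gave both the charges and the Wiberg bond orders. The calculation puts N3-C2 with a bond order of 0.40 in the transition structure, beside C2-Br6 with a bond order of 0.38.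

Which partner supplies the electrons? The substrate has given up charge at the transition state, and the allyl bromide has taken up charge at the saddle point.

That leaves the height of the step.

OrbMol v2 (a neural network potential) supplied both energies and geometries.

For the energy, gas-phase free energy (298 K, 1 atm, low modes treated after Grimme) is meant, measured from the separate molecules, unless said otherwise.

For the substrate and the allyl bromide, the computed step has a barrier of 38.6 kcal/mol. The path began from a single starting conformer. The potential approximates ωB97M-V with def2-TZVPD.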